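The step is drawn as `C[C:4]([CH:8]=[CH2:5])=[CH2:6].CO/[CH:7]=[CH:3]/C=O>>CO[C@@H:7]1[CH2:5][CH:8]=[C:4](C)[CH2:6][C@H:3]1C=O`. In `[CH2:5]=[CH:8][C:4](=[CH2:6])C` a methyl group sits on C4, an inner carbon that carries the methylene end C6, and C8 links C4 to the other methylene end, C5. In `CO/[CH:7]=[CH:3]/C=O` a methoxy group sits on C7 and a formyl group on C3, the two carbons of the double bond C7-C3.

What must change to reach `CO[C@@H:7]1[CH2:5][CH:8]=[C:4](C)[CH2:6][C@H:3]1C=O`? The product has C5 joined to C7 and C6 joined to C3, so a six-membered ring closes. C5-C7 and C6-C3 form. C7-C3 drops to a single bond, C5-C8 and C4-C6 drop to single bonds, and C8-C4 rises to a double bond.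

The step drawn here, read from left to right, is a Diels-Alder reaction.

Where was the structure between the two sides found? The saddle point and the minima on both sides were optimised at B3LYP-D3(BJ)/def2-SVP, and every other level here is a single point on those geometries. At the saddle point the reacting atoms form a ring of six atoms. Its shape is endo, with the formyl group as reference group, and s-cis.

Two questions remain open. How high is the barrier at each level? And how far does each value lie from the one at the level of the geometry?

Start with the level of the geometry. The level is B3LYP-D3(BJ)/def2-SVP in the gas phase, the energies are given in electronic energy and a barrier is counted from the separated molecules, unless something else is named. For this step the calculation gives a barrier of 17.6 kcal/mol at B3LYP-D3(BJ)/def2-SVP in the gas phase, in electronic energy, above the separated molecules.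

What does each single point give? The first yields a barrier of 17.4 kcal/mol at B3LYP-D3(BJ)/6-31G(d)//B3LYP-D3(BJ)/def2-SVP in the gas phase, in electronic energy, above the separated molecules. The next one comes to a barrier of 22.0 kcal/mol at M06-2X/6-311+G(d,p)//B3LYP-D3(BJ)/def2-SVP in the gas phase, in electronic energy, above the separated molecules. Two single points remain, and they give a barrier of 23.9 kcal/mol at ωB97X-D/6-311+G(d,p)//B3LYP-D3(BJ)/def2-SVP in the gas phase, in electronic energy, above the separated molecules and a barrier of 25.7 kcal/mol at ωB97X-D/def2-TZVP//B3LYP-D3(BJ)/def2-SVP in the gas phase, in electronic energy, above the separated molecules.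

What stands on the product side of the ledger? The optimised structures carry a reaction energy of -36.5 kcal/mol at B3LYP-D3(BJ)/def2-SVP in the gas phase, in electronic energy, between the separate, relaxed molecules of the two sides. The first two single points carry a reaction energy of -36.4 kcal/mol at B3LYP-D3(BJ)/6-31G(d)//B3LYP-D3(BJ)/def2-SVP in the gas phase, in electronic energy, between the separate, relaxed molecules of the two sides and a reaction energy of -38.4 kcal/mol at M06-2X/6-311+G(d,p)//B3LYP-D3(BJ)/def2-SVP in the gas phase, in electronic energy, between the separate, relaxed molecules of the two sides. The remaining two carry a reaction energy of -38.9 kcal/mol at ωB97X-D/6-311+G(d,p)//B3LYP-D3(BJ)/def2-SVP in the gas phase, in electronic energy, between the separate, relaxed molecules of the two sides and a reaction energy of -36.7 kcal/mol at ωB97X-D/def2-TZVP//B3LYP-D3(BJ)/def2-SVP in the gas phase, in electronic energy, between the separate, relaxed molecules of the two sides.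

Now the second question, taken in the same order of levels. For the first single point, set against B3LYP-D3(BJ)/def2-SVP, B3LYP-D3(BJ)/6-31G(d)//B3LYP-D3(BJ)/def2-SVP moves the barrier, counted from the separated molecules, by 0.2 kcal/mol: the two values count as about the same; both barriers are in electronic energy in the gas phase. For the next one, set against B3LYP-D3(BJ)/def2-SVP, M06-2X/6-311+G(d,p)//B3LYP-D3(BJ)/def2-SVP raises the barrier, counted from the separated molecules, by 4.4 kcal/mol; both barriers are in electronic energy in the gas phase. For the third, set against B3LYP-D3(BJ)/def2-SVP, ωB97X-D/6-311+G(d,p)//B3LYP-D3(BJ)/def2-SVP raises the barrier, counted from the separated molecules, by 6.3 kcal/mol; both barriers are in electronic energy in the gas phase. And for the fourth, set against B3LYP-D3(BJ)/def2-SVP, ωB97X-D/def2-TZVP//B3LYP-D3(BJ)/def2-SVP raises the barrier, counted from the separated molecules, by 8.1 kcal/mol; both barriers are in electronic energy in the gas phase.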